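How high is the energy cost of joining the methyl carbon of chloromethane to a ring nitrogen of this fused heteroarene? The step as drawn is `c1c(ccc(c1)F)-n1c2[n:5]cnc(Nc3cc(c(cc3)F)Cl)c2c(C)n1.[CH3:2][Cl:3]>>Fc1ccc(cc1)-n1nc(C)c2c(nc[n+:5](c12)[CH3:2])Nc1cc(c(F)cc1)Cl.[Cl-:3]`. The drawing shows a substitution of halide by the ring nitrogen of a pyridine-type ring.

The substrate holds a five-membered ring fused to a six-membered ring. The five-membered ring bears a methyl group and a fluorophenyl group, and the six-membered ring bears an amino nitrogen that carries a phenyl ring with one fluorine and one chlorine. N5 is bonded to two ring carbons: one bears hydrogen, and the other is a fusion carbon bonded to the nitrogen that holds the fluorophenyl group. In the chloromethane, C2 bears three hydrogens and Cl3. In the product, N5 carries a methyl group and a formal positive charge, and Cl3 stands as chloride. N5-C2 forms and C2-Cl3 breaks.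

How long are these two bonds at the saddle point? In the reactant, the chloromethane has C2-Cl3 measuring 1.78 Å in the path's first minimum. The saddle point shows N5-C2 measuring 1.88 Å and C2-Cl3 at 2.39 Å in the transition state. The product has N5-C2 at 1.49 Å in the path's last minimum.

For the next two questions, GFN2-xTB yielded the Wiberg bond orders and the charges. How far has each bond changed at the transition state? The computation finds a bond order of 0.45 for N5-C2 at the saddle point and a bond order of 0.46 for C2-Cl3. Which molecule gives electrons? The substrate has given up charge at the transition state, and the chloromethane has taken up charge at the transition state.

What remains is the height of the step. The coordinates and energies come from a neural network potential, OrbMol v2. Throughout, values are gas-phase electronic energy, counted from the isolated molecules, except where stated. For this step, the computed value is a barrier of 34.9 kcal/mol. One starting conformer lies behind the barrier. The potential was built to copy ωB97M-V in def2-TZVPD.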